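`CC/[CH:1]=[N+:4](/C)[O-:2].COC[CH:6]=[S:7]`

Exam question: what does exchanging one group on C1 of the dipole do to the cycloaddition with the thiocarbonyl partner, and to its transition state?

The single change is the group on C1: ethyl in one member, acetyl in the other. The ethyl member is drawn as `CC/[CH:1]=[N+:4](/C)[O-:2].COC[CH:6]=[S:7]>>CC[C@H:1]1[N:4](C)[O:2][C@@H:6](COC)[S:7]1`, and the acetyl member as `CC(=O)/[CH:1]=[N+:4](/C)[O-:2].COC[CH:6]=[S:7]>>COC[C@H:6]1[O:2][N:4](C)[C@@H:1](C(C)=O)[S:7]1`. The thiocarbonyl partner `COC[CH:6]=[S:7]` is common to both, with its methoxymethyl group on C6.

Reading the drawings, C1 carries a double bond to N4, and N4 carries the methyl group and O2. Two bonds form, C1-S7 and O2-C6. C1-N4 drops to a single bond, and so does S7-C6. The product of each member has a five-membered ring built from C1, N4, O2, C6 and S7, with the varied group still on C1.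

The varied group therefore stands directly on an atom that gains a bond, and O2 lies two bonds away from C1, across N4. In the acetyl member, the carbon of the carbonyl group is the atom attached to C1, and the carbonyl group itself takes part in neither new bond as drawn.

Three questions are open. In which direction does the barrier move, and by how much? Does the bond at C1 respond at the transition state? Does the bond at the far end of the dipole respond as well?

For all the energies below, unless something else is named, an energy here is an electronic energy at ωB97M-V/def2-TZVP on geometries from B3LYP-D3(BJ)/def2-SVP in the gas phase and a barrier is counted from the separated molecules. On the barrier, going from the acetyl member to the ethyl member lowers the barrier in electronic energy above the separated molecules at ωB97M-V/def2-TZVP//B3LYP-D3(BJ)/def2-SVP in the gas phase by 3.0 kcal/mol, from -2.1 kcal/mol to -5.1 kcal/mol.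

Now the two transition states, each in turn. The ethyl member has an exo transition state. The acetyl member has an exo transition state as well, with its carbonyl group s-cis. As for position along the path, the transition state is early in both members.

The group stands on C1. The bond to ask about next is C1-S7, the one formed at that atom: how long is it, and how far has it come? Then comes O2-C6 with the same two questions. By bond order is meant the Wiberg bond order in the IAO basis, at B3LYP-D3(BJ)/def2-SVP. Setting the two members side by side, the two members are about the same in the C1-S7 distance, the O2-C6 distance, the share of its change in bond order that C1-S7 has made and the share of its change in bond order that O2-C6 has made, all at the transition state.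

Where does each member end, once the ring has closed? At the end of the path, the reaction energy in electronic energy between the separate, relaxed molecules of the two sides at ωB97M-V/def2-TZVP//B3LYP-D3(BJ)/def2-SVP in the gas phase for the acetyl member, -33.6 kcal/mol, and that for the ethyl member, -34.6 kcal/mol, are about the same.

How far does the effect on the barrier hang on the level of theory? At the level of the geometries, the barrier in electronic energy above the separated molecules at B3LYP-D3(BJ)/def2-SVP in the gas phase for the ethyl member, -9.9 kcal/mol, is lower than that for the acetyl member, -6.8 kcal/mol.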